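What sits on the reacting atoms? In `[CH:6]1=[CH:1][C@@H:4](c2ccncc2)[N:8]=[N:2][CH2:5]1` a six-membered ring holds the N2-N8 double bond, and each nitrogen is tied to a saturated carbon. N8 is bonded to C4, which carries the pyridyl group, and N2 is bonded to C5, a methylene. Next to these two corners stand C1 and C6, joined by the ring's carbon-carbon double bond. What has to happen can be read off as well: C4-N8 and C5-N2 break, N2 and N8 leave as dinitrogen, C4-C1 and C6-C5 rise to double bonds, and C1-C6 drops to a single bond. That leaves `C=C/C=C/c1ccncc1`.

What should such a step cost? The forecaster pictured the ring opening in one step. It reasoned that the pyridyl group would support C4 as the bond to N8 stretched, and that this would ease the barrier. The forecaster also reasoned that the triple bond of dinitrogen and the conjugation of the new diene with the pyridine ring would place the products beneath the reactant.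

Before any number can answer that, the terms must be fixed: unless something else is named, an energy here is an electronic energy at ωB97M-V/def2-TZVP on geometries from B3LYP-D3(BJ)/def2-SVP in the gas phase, and a barrier is counted from the reactant at its lowest located minimum. How high is the saddle point? The calculation places it at a 10.1 kcal/mol barrier in electronic energy above the reactant at its lowest located minimum at ωB97M-V/def2-TZVP//B3LYP-D3(BJ)/def2-SVP in the gas phase. On that height, the blind forecast of 22.0 kcal/mol for the barrier in electronic energy above the reactant at its lowest located minimum at ωB97M-V/def2-TZVP//B3LYP-D3(BJ)/def2-SVP in the gas phase was 11.9 kcal/mol too high. And where do the products lie? The step ends with a reaction energy of -40.3 kcal/mol in electronic energy between the separate, relaxed molecules of the two sides at ωB97M-V/def2-TZVP//B3LYP-D3(BJ)/def2-SVP in the gas phase. The blind forecast of -50.0 kcal/mol for the reaction energy in electronic energy between the separate, relaxed molecules of the two sides at ωB97M-V/def2-TZVP//B3LYP-D3(BJ)/def2-SVP in the gas phase was 9.7 kcal/mol too low.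

Is a bare electronic energy the right quantity, though? Zero-point energy is the vibrational energy that a molecule keeps even in its lowest state. With it counted, the step shows an 8.7 kcal/mol barrier in electronic energy with zero-point energy above the reactant at its lowest located minimum at ωB97M-V/def2-TZVP//B3LYP-D3(BJ)/def2-SVP in the gas phase. Passing to enthalpy, the calculation has an 8.9 kcal/mol barrier in enthalpy above the reactant at its lowest located minimum at ωB97M-V/def2-TZVP//B3LYP-D3(BJ)/def2-SVP in the gas phase. The harmonic treatment then yields a 9.0 kcal/mol barrier in free energy (harmonic, 1 atm) above the reactant at its lowest located minimum at ωB97M-V/def2-TZVP//B3LYP-D3(BJ)/def2-SVP in the gas phase. What of the low modes? Their treatment brings an 8.8 kcal/mol barrier in free energy (low modes after Grimme, 1 atm) above the reactant at its lowest located minimum at ωB97M-V/def2-TZVP//B3LYP-D3(BJ)/def2-SVP in the gas phase. Does the standard state matter? The harmonic figure now reads as a 9.0 kcal/mol barrier in free energy (harmonic, 1 M) above the reactant at its lowest located minimum at ωB97M-V/def2-TZVP//B3LYP-D3(BJ)/def2-SVP in the gas phase. With the low modes treated as before, the step has an 8.8 kcal/mol barrier in free energy (low modes after Grimme, 1 M) above the reactant at its lowest located minimum at ωB97M-V/def2-TZVP//B3LYP-D3(BJ)/def2-SVP in the gas phase.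

One question remains: what happens if the geometries stay and the level changes? With the saddle point and the minima on both sides kept as optimised at B3LYP-D3(BJ)/def2-SVP, the barrier in electronic energy above the reactant at its lowest located minimum in the gas phase comes to 5.9 kcal/mol at B3LYP-D3(BJ)/def2-SVP, 4.1 kcal/mol at B3LYP-D3(BJ)/def2-TZVP, 8.0 kcal/mol at PBE0-D3(BJ)/def2-TZVP, 9.9 kcal/mol at ωB97X-D/def2-TZVP and 10.1 kcal/mol at ωB97M-V/def2-TZVP. How far does each level stand from the one that supplied the geometries? For the same functional, in electronic energy in the gas phase, the change from B3LYP-D3(BJ)/def2-SVP to B3LYP-D3(BJ)/def2-TZVP//B3LYP-D3(BJ)/def2-SVP lowers the barrier, counted from the reactant at its lowest located minimum, by 1.8 kcal/mol. Next, in electronic energy in the gas phase, the change from B3LYP-D3(BJ)/def2-SVP to PBE0-D3(BJ)/def2-TZVP//B3LYP-D3(BJ)/def2-SVP raises the barrier, counted from the reactant at its lowest located minimum, by 2.1 kcal/mol. Finally, in electronic energy in the gas phase, the change from B3LYP-D3(BJ)/def2-SVP to ωB97X-D/def2-TZVP//B3LYP-D3(BJ)/def2-SVP raises the barrier, counted from the reactant at its lowest located minimum, by 4.0 kcal/mol.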